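Question: which bonds change, from left to right, in `C[C:6](C)=[C:8]=O.c1coc([C:2]#[CH:7])c1>>C[C:6]1(C)[C:8](=O)[C:2](c2ccco2)=[CH:7]1`?

As drawn, from left to right, this step is a [2+2] cycloaddition of a ketene with an alkyne to a cyclobutenone.

The bonds to be made are C6-C7 and C8-C2; neither of them exists on the left, and no bond breaks outright. C6-C8 drops to a single bond. C2-C7 is a triple bond in the alkyne and a double bond in the product. On the left stand two molecules. In the ketene `C[C:6](C)=[C:8]=O`, C8 is the carbon that bears the oxygen, and C6 carries two methyl groups. The alkyne `[CH:7]#[C:2]c1ccco1` is terminal: C7 carries one hydrogen, and C2 carries a furan ring, attached through the ring carbon next to the furan oxygen. On the right stands one molecule, the cyclobutenone `C[C:6]1(C)[CH:7]=[C:2](c2ccco2)[C:8]1=O`, with a ring of four carbon atoms. The drawing joins the methyl-bearing C6 to the hydrogen-bearing C7 and the carbonyl carbon C8 to the furan-bearing C2. In the product, C6 is the saturated ring carbon, and C2 and C7 are the alkene carbons.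

For both reaction energies the reactant side's energy is taken off the product side's: a difference between the separate, relaxed molecules of the two sides; throughout this class two molecules become one; the geometries, the harmonic frequencies and the energies all come from one level, B3LYP-D3(BJ)/def2-SVP in the gas phase; free energies are for ideal gases at 298.15 K, each species at 1 atm. In electronic energy the reaction energy is -48.7 kcal/mol, in free energy -31.9 kcal/mol: this step's correction comes to +16.8 kcal/mol. The entropy term alone comes to +13.9 kcal/mol: the product is one molecule where two moved and turned freely, and that motion is now vibration; the remaining +2.9 kcal/mol of the correction comes from zero-point energy and thermal enthalpy. Taking every class together, over 22,021 computed steps in which two molecules become one, none larger than 28 non-hydrogen atoms, the correction has a median of +18.1 kcal/mol, and four in five lie between +16.1 kcal/mol and +19.7 kcal/mol; for a step whose class is not counted, that gives: electronic reaction energy plus 18.1 kcal/mol, margin 2.0 kcal/mol. That margin comes from the classes counted, most of them cycloadditions, and does not hold for every class: many steps that join two molecules add only about 15 kcal/mol. Counting this class alone, 76 steps give a median correction of +15.9 kcal/mol, four in five between +15.0 kcal/mol and +17.3 kcal/mol; the step told here stands inside that range. The class's rule gives a further step's reaction energy in free energy as its electronic reaction energy plus 15.9 kcal/mol, give or take 1.4 kcal/mol, that range's farthest reach from its median; the two margins come from how far the corrections scatter; the error of the level itself is in neither. The coarser rule, worked on this step, gives -30.6 kcal/mol where the calculation has -31.9 kcal/mol: 1.3 kcal/mol apart, inside the coarser rule's margin of 2.0 kcal/mol. Worked with the class's median, -48.7 kcal/mol plus 15.9 kcal/mol comes to -32.8 kcal/mol, 0.9 kcal/mol from the computed -31.9 kcal/mol, inside the class's margin of 1.4 kcal/mol; the nearer estimate is the class's.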